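Note to self: start with the drawn structures and keep the numbers back until the fork is clear. One partner is `c1ccc([C:2]#[N+:4][S-:6])cc1`. A phenyl ring sits directly on C2, C2 is triple-bonded to N4, and N4 links on to S6. N4 carries the formal positive charge and S6 the formal negative one, and S6 bears no group at all. The other partner is `N#CC[CH:7]=[CH2:9]`. Its double bond joins C7 and C9. C7 bears the cyanomethyl group, and C9 is a bare methylene end.

Both ends of each partner differ, and that gives two ways to pair them. The substituted carbon at carbon path is drawn as `c1ccc([C:2]#[N+:4][S-:6])cc1.N#CC[CH:7]=[CH2:9]>>N#CC[C@@H:7]1[C:2](c2ccccc2)=[N:4][S:6][CH2:9]1`. On this path C2-C7 forms and S6-C9 forms. The ring atoms carrying the phenyl ring and the cyanomethyl group end up as direct neighbours in `N#CC[C@H]1CSN=C1c1ccccc1`. The substituted carbon at sulfur path is drawn as `c1ccc([C:2]#[N+:4][S-:6])cc1.N#CC[CH:7]=[CH2:9]>>N#CC[C@H:7]1[S:6][N:4]=[C:2](c2ccccc2)[CH2:9]1`. On this one C2-C9 forms and S6-C7 forms. C9 now lies between C2 and C7 in `N#CC[C@@H:7]1[CH2:9][C:2](c2ccccc2)=[N:4][S:6]1`, and C7 is bonded to sulfur. Each product is a five-membered ring of three carbons, one nitrogen and one sulfur. In both, C7-C9 drops to a single bond, and C2-N4 ends up drawn as a double bond.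

From these structures alone, what should tell the paths apart? The forecaster reasoned that the phenyl ring and the cyanomethyl group would be pushed toward each other where C2 approaches C7. That contact should be absent where C2 approaches the unsubstituted C9. The forecaster thought that the long forming carbon-sulfur bond would keep sulfur clear of the cyanomethyl group. The forecaster judged that placing S6 next to C7 would do no harm. The forecaster argued from the orbitals as well. The occupied pi orbital of the alkene should have its larger lobe on C9, and the empty orbital of the other partner should sit mainly on C2. Matching the large lobes would pair C2 with C9 and S6 with C7. The forecaster thought that the cyano group would leave this polarization in place, since it would act only inductively through a methylene. The forecaster expected that the substituted carbon at sulfur path would have the lower barrier. The forecaster guessed a figure for the gap as well.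

Here the level is ωB97M-V/def2-TZVP//B3LYP-D3(BJ)/def2-SVP in the gas phase, energies are told in electronic energy and a barrier is measured from the separated molecules, save where something else is named. On the direction of the gap, the blind forecast that the substituted carbon at sulfur path would have the lower barrier holds: the barrier in electronic energy above the separated molecules at ωB97M-V/def2-TZVP//B3LYP-D3(BJ)/def2-SVP in the gas phase on the substituted carbon at carbon path, 9.3 kcal/mol, is higher than that on the substituted carbon at sulfur path, 7.9 kcal/mol. The blind forecast of 2.5 kcal/mol for the gap by which the substituted carbon at sulfur path would lie below the other, both barriers taken in electronic energy above the separated molecules at ωB97M-V/def2-TZVP//B3LYP-D3(BJ)/def2-SVP in the gas phase, came out 1.1 kcal/mol too large, which counts as a hit.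

Now the geometries of the two saddle points, one path at a time. The optimised structure has C2-C7 at 2.26 Å and S6-C9 at 2.64 Å at the transition state of the substituted carbon at carbon path. Its rival shows C2-C9 at 2.22 Å and S6-C7 at 2.75 Å at the transition state of the substituted carbon at sulfur path.

Next question: how far have the bonds come? By bond order is meant the Wiberg bond order in the IAO basis, at B3LYP-D3(BJ)/def2-SVP. The transition state is early in both paths. At the transition state of the substituted carbon at carbon path, S6-C9 and C2-C7 are about equally far along. Setting the two paths side by side, the two paths are about the same in the mean share of their change in bond order that the two forming bonds have made and the synchronicity, all at the transition state.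

Back to the energies for the final comparison. In the calculation, the barrier in electronic energy above the separated molecules at ωB97M-V/def2-TZVP//B3LYP-D3(BJ)/def2-SVP in the gas phase of the substituted carbon at carbon path lies 1.4 kcal/mol above that of the substituted carbon at sulfur path. The substituted carbon at sulfur path is favoured over the substituted carbon at carbon path, of the paths computed.

One more pair of barriers comes from the method used for the geometries. The barrier in electronic energy above the separated molecules at B3LYP-D3(BJ)/def2-SVP in the gas phase on the substituted carbon at carbon path, 5.0 kcal/mol, is higher than that on the substituted carbon at sulfur path, 3.5 kcal/mol.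

Last, the products themselves. The ring with C2 bonded to C7 comes to a reaction energy on the substituted carbon at carbon path of -52.1 kcal/mol in electronic energy between the separate, relaxed molecules of the two sides at ωB97M-V/def2-TZVP//B3LYP-D3(BJ)/def2-SVP in the gas phase. The ring with S6 bonded to C7 comes to a reaction energy on the substituted carbon at sulfur path of -53.1 kcal/mol in electronic energy between the separate, relaxed molecules of the two sides at ωB97M-V/def2-TZVP//B3LYP-D3(BJ)/def2-SVP in the gas phase.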